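In `[H]/[N:3]=[C:7](/[CH:1]=[CH:8]\N=C)[NH:5]N>>C=N[CH:8]([CH:1]=[C:7]=[NH:3])[NH:5]N` the bond to make is N5-C8 and the bond to break is N5-C7. Steps of two public data sets, computed anew, with the same pattern of forming, breaking and order-changing bonds between the same elements make up its class.

The reactant is an open chain with no ring in it. C7 bears three neighbours: N3, joined by a double bond and carrying one hydrogen; N5, joined by a single bond; and C1, also joined by a single bond. N5 is the inner nitrogen of a hydrazine unit: it carries one hydrogen and, on its other side, an amino group. C1 carries one hydrogen and is joined by a double bond to C8. C8 carries one hydrogen and an unlabelled nitrogen, and that nitrogen is joined by a double bond to a methylene end. This nitrogen and its methylene end take no part in the bond changes.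

To reach the product, N5 has to leave C7 and arrive on C8, with C1 lying between those two carbons. The hydrazine unit moves as a whole: N5 keeps its hydrogen and its amino group. C8-C1 drops to a single bond and C7-C1 rises to a double bond. C7-N3 is drawn as a double bond on both sides of the arrow. At the saddle point, four of the five labelled atoms form a ring, and C7-N3, a bond that changes only in its computed order, lies outside it.

New in the product `C=N[CH:8]([CH:1]=[C:7]=[NH:3])[NH:5]N` is a run of two double bonds, from C1 through C7 to N3: C7 bears these two neighbours and no hydrogen, and N3 keeps its hydrogen. C8 now bears four single bonds, to N5, C1, its hydrogen and the unlabelled nitrogen.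

Both barriers are electronic energies in the gas phase, counted from the minimum at the reactant end of the path, on geometries from B3LYP-D3(BJ)/def2-SVP. Between M06-2X/def2-TZVP and ωB97M-V/def2-TZVP this step's barrier moves by -1.4 kcal/mol: from 65.2 kcal/mol to 63.8 kcal/mol. Of its class 181 steps are computed alike: for them that move has a median of -1.5 kcal/mol, and eight of ten lie between -2.2 kcal/mol and -0.9 kcal/mol: this step lies inside that span. The barrier at M06-2X/def2-TZVP with the class's median added came within 0.7 kcal/mol of the barrier at ωB97M-V/def2-TZVP in eight of ten or more of these steps: allow for as much on a next step of the class. This step's own sum, 63.7 kcal/mol, misses its barrier at ωB97M-V/def2-TZVP by 0.1 kcal/mol: within the allowance; with nothing added the two barriers lie 1.4 kcal/mol apart; this step is one of the 181 steps counted.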